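Which groups sit on the reacting atoms in `C=[CH2:8].NO[C:2](N)=[O:6]>>C=[CH:8][C:2](N)(ON)[OH:6]`? C8 is a carbon of ethene and bears H8; C2 is a carbonyl carbon and bears an amino group and an aminooxy group. A carbon-carbon bond forms, a hydrogen-oxygen bond forms, a carbon-hydrogen bond breaks and a carbon-oxygen double bond becomes a single bond: this step and the other members of its class, steps that start from two molecules, taken from a public data set and computed anew, share this pattern of bonds. Membership goes by the changing bonds and by which of them share an atom, not by what else the molecules bear; the largest member has 10 non-hydrogen atoms.

What does each molecule bring to the step? Ethene is two carbons joined by a double bond, with two hydrogens on each; C8 is one of these carbons, and H8 is one of its hydrogens. The second molecule is built around C2, which is double-bonded to O6. Its aminooxy group is joined to C2 through an oxygen atom, and that oxygen carries a terminal amino group.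

Which bonds change between the named atoms? C8-H8 breaks, and H8 ends up on O6 in the new O6-H8 bond. C2-C8 forms, and C2-O6 drops to a single bond. At the saddle point, C2, C8, H8 and O6 form a ring of four atoms.

What is new in the product? It has a new carbon-carbon bond and a new hydroxyl group. C2 now bears four substituents through single bonds: the vinyl group built on C8, the hydroxyl group of O6, the amino group and the aminooxy group.

Both barriers count from the separated molecules, at B3LYP-D3(BJ)/def2-SVP, with geometries and harmonic frequencies of that level, as ideal gases at 298.15 K and 1 atm each; in this class two molecules meet at the saddle point. Zero-point energy, thermal enthalpy and entropy all change on the way up; the first two changes, and minus the temperature times the third, make the electronic barrier a free energy of activation. For this step the calculation gives 70.5 kcal/mol in electronic energy and 80.4 kcal/mol in free energy: its correction is +9.9 kcal/mol. Two molecules become one unit at the saddle point, so free motion turns into vibration: the entropy term alone comes to +12.2 kcal/mol. Counted over 86 of the class's steps, the correction has a median of +9.3 kcal/mol; the middle four fifths reach from +7.4 kcal/mol to +10.7 kcal/mol; the step told here lies inside that range. With 9.3 kcal/mol added, the electronic barrier met the barrier in free energy within 1.9 kcal/mol in at least four of five counted steps; the same serves for a further step of the class. Tried on this step: 70.5 kcal/mol and 9.3 kcal/mol add up to 79.8 kcal/mol; the calculation gives 80.4 kcal/mol: 0.6 kcal/mol off, inside the margin.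

How often such an estimate holds was counted on some computed cases of the class; for further cases it may hold less often.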